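`C[Se:3]c1cccc(C#N)c1.C1CC1[C:2](=[O:9])[O:7][OH:5]`

Nothing here is taken on trust, so count the bonds. Se3-O5 and H5-O9 have to form; O5-H5 and O5-O7 have to break. The drawing gives `C[Se:3]c1cccc(C#N)c1.C1CC1[C:2](=[O:9])[O:7][OH:5]>>C[Se@:3](c1cccc(C#N)c1)=[O:5].C1CC1[C:2]([OH:9])=[O:7]`. As drawn, from left to right, this step is an oxidation of a selenide to the selenoxide by a peracid.

Read the atoms off that drawing. In `C[Se:3]c1cccc(C#N)c1`, Se3 carries a methyl group and a benzene ring, and that ring bears a cyano group. In `C1CC1[C:2](=[O:9])[O:7][OH:5]`, C2 holds O9 by a double bond and O7 by a single bond, O7 is joined to O5, and O5 carries H5. That molecule also has a carbon ring of three atoms. On the product side, O5 is bonded to Se3 and the former H5 is bonded to O9. In the acid drawn there, O7-C2 rises to a double bond and C2-O9 drops to a single bond. O5 has to give up O7 and H5 and take on Se3. H5 has to pass from O5 to O9. Nothing about these atoms is granted yet; every claim about them needs a number from the calculation.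

The terms of the account need stating: the setting, unless another is named: electronic energy, B3LYP-D3(BJ)/def2-SVP, the gas phase, with a barrier measured from the complex of the two partners. Likewise, charges are IAO charges and bond orders are Wiberg bond orders in the IAO basis.

Begin with O5 and its three partners, old and new. How far does Se3 stand from it in the calculation, and how firmly is H5 held? At 4% of the stretch of the path in which the bonds change, the electronic energy at B3LYP-D3(BJ)/def2-SVP in the gas phase is 10.2 kcal/mol above the complex of the two partners, with Se3-O5 at 2.62 Å (bond order 0.09), H5-O9 at 1.77 Å (0.09), O5-H5 at 0.99 Å (0.75), O5-O7 at 1.47 Å (0.90).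

Where does the transition state lie? The transition state is reached at 41% of the stretch of the path in which the bonds change. And what does the climb to that saddle point cost? The calculation puts it at a barrier of 15.3 kcal/mol in electronic energy above the complex of the two partners at B3LYP-D3(BJ)/def2-SVP in the gas phase. Beside that figure stands a barrier of 24.1 kcal/mol in electronic energy above the complex of the two partners at ωB97M-V/def2-TZVP//B3LYP-D3(BJ)/def2-SVP in the gas phase.

How far have the four bonds come at that saddle point? The four forming and breaking bonds have made 25% of their change in bond order at the transition state, on average: by that measure (under 40% early, over 60% late) it is early; where it lies on the way, in per cent of the stretch, is another measure. Which of the two new bonds has come further there? At the transition state, H5-O9 is less advanced than Se3-O5.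

Do the bonds change together or one after the other? Along the path Se3-O5 changes before H5-O9. Along the path O5-H5 lags behind O5-O7. Along the path H5-O9 and O5-H5 change together. Along the path the bonds change in one stage.

At what point do Se3-O5 and O5-O7 reach the middle of their change? Se3-O5 is half changed at 54% of the stretch of the path in which the bonds change, and O5-O7 is half changed at 45% of that stretch. And at what point does H5 change hands between O5 and O9? H5-O9 is half changed at 90% of that stretch, and O5-H5 is half changed at 90% of that stretch.

What is left of O5-O7 at the close of the stretch, and is Se3-O5 a real bond there? At 100% of the stretch of the path in which the bonds change, the electronic energy at B3LYP-D3(BJ)/def2-SVP in the gas phase is 6.7 kcal/mol below the complex of the two partners, with Se3-O5 at 1.79 Å (bond order 1.05), H5-O9 at 1.06 Å (0.63), O5-H5 at 1.49 Å (0.23), O5-O7 at 2.31 Å (0.04). At 100% of that stretch the path is not yet at its end: the energy there lies 24.8 kcal/mol above the minimum at the product end of the path. For the step as a whole, the calculation gives a -31.5 kcal/mol reaction energy in electronic energy between the minima at the two ends of the path at B3LYP-D3(BJ)/def2-SVP in the gas phase.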